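Start with what the forecaster had in front of it: the structures, the list of bonds that change, the level, the medium and what was asked. It had no number from the calculation, neither an energy nor a length nor a bond order.

The step as drawn, with labels on the reacting atoms: `COC(=O)[C:8]1=[C:1](c2cccc(Cl)c2)[CH2:3][O:6][C:7](=O)[CH2:5]1>>COC(=O)[C:8]([C:1](c1cccc(Cl)c1)=[CH2:3])=[CH2:5].O=[C:7]=[O:6]`. As drawn, from left to right, this step is a retro-hetero-Diels-Alder loss of carbon dioxide from a 3,6-dihydro-2-pyranone to a diene.

Walk round the ring on the left. It has six atoms: C8, C1, C3, O6, C7, C5, and back to C8. C8 and C1 carry the one ring double bond. C8 bears the methyl ester group and C1 bears the chloroaryl group. C7 is the ring carbonyl carbon, joined to O6 and C5, while C3 and C5 are methylene carbons. Two bonds break, C3-O6 and C5-C7. C5-C8 rises to a double bond, C1-C3 rises to a double bond, O6-C7 rises to a double bond, and C8-C1 drops to a single bond. So the drawn diene runs C5, C8, C1, C3, with the ester and chloroaryl groups on its two inner carbons, and C7 leaves with its two oxygens as carbon dioxide.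

Now the forecast. The forecaster reasoned that carbon dioxide would be an exceptionally unreactive partner for the reverse addition. It expected that to make the forward climb correspondingly hard. It also thought that conjugation of the product diene with the chloroaryl and ester groups should temper the barrier somewhat, and it reasoned that the gain of a very stable carbon dioxide molecule would do the same.

Turning to the lengths, the forecaster argued that C3-O6 should be the more advanced bond. It reasoned that oxygen would handle the developing negative charge well. It thought that forming the second carbonyl on C7 would pay back strongly. It expected the plain carbon-carbon bond C5-C7 to lag and to stand somewhat longer than C3-O6 at the transition state. The ester-bearing C8 next to C5 was thought to help only mildly. The forecaster judged the overall energy change to be moderate. It concluded that the transition state should be central.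

On to the calculation, height of the step first. Barriers are counted from the minimum at the reactant end of the path; unless something else is named they are given in electronic energy, in the gas phase, at B3LYP-D3(BJ)/def2-TZVP//B3LYP-D3(BJ)/def2-SVP. The climb comes out as a 40.5 kcal/mol barrier in electronic energy above the minimum at the reactant end of the path at B3LYP-D3(BJ)/def2-TZVP//B3LYP-D3(BJ)/def2-SVP in the gas phase. The blind forecast of 38.0 kcal/mol for the barrier in electronic energy above the minimum at the reactant end of the path at B3LYP-D3(BJ)/def2-TZVP//B3LYP-D3(BJ)/def2-SVP in the gas phase was 2.5 kcal/mol too low. The whole step comes with a reaction energy of -7.5 kcal/mol in electronic energy between the minima at the two ends of the path at B3LYP-D3(BJ)/def2-TZVP//B3LYP-D3(BJ)/def2-SVP in the gas phase.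

Next the geometry of the two breaking bonds. In the optimised structures the carbon-carbon bond runs from a C5-C7 distance of 1.52 Å at the reactant end of the path to a C5-C7 distance of 1.80 Å at the transition state. The forecast of 2.24 Å for C5-C7 was 0.44 Å too long. The carbon-oxygen bond runs from a C3-O6 distance of 1.42 Å at the reactant end of the path to a C3-O6 distance of 2.16 Å at the transition state. The forecast of 2.12 Å for C3-O6 was 0.04 Å too short, which counts as a hit.

How far has each bond come? Bond orders are Wiberg bond orders in the IAO basis and charges are IAO charges, at B3LYP-D3(BJ)/def2-SVP. The two breaking bonds show C5-C7 with a bond order of 0.58 at the transition state and C3-O6 with a bond order of 0.29. Three further ring bonds stand at C5-C8 with a bond order of 1.30, C1-C3 with a bond order of 1.47 and O6-C7 with a bond order of 1.52. The drawn ring double bond has C8-C1 with a bond order of 1.34. Now the shape of the path: the path has a single stage, and along the path C3-O6 changes before C5-C7. C5-C7 stands at 39% of its change in bond order at the transition state, and C3-O6 stands at 69% of its change in bond order. On average the two breaking bonds stand at 54% of their change in bond order. The blind forecast that the transition state would be central holds: the saddle point is central. On the same geometries the more reliable ωB97M-V/def2-TZVP gives this step a barrier of 48.8 kcal/mol and a reaction energy of -3.1 kcal/mol.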